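Which bonds have to be made and which have to be broken in `[CH3:6][OH:3].C/[N:9]=[CH:5]/CCc1ccccc1>>[CH2:6]=[O:3].C[NH:9][CH2:5]CCc1ccccc1`?

The step drawn here, read from left to right, is an uncatalysed transfer of two hydrogens from an alcohol to an imine.

Two bonds have to be made, H6-C5 and H3-N9. Two have to be broken, H6-C6 and O3-H3. All four are bonds to hydrogen, and both of the bonds to be broken lie in the alcohol.

What does each molecule bring to the reacting atoms? The alcohol `[CH3:6][OH:3]` is methanol. Its carbon, C6, bears three hydrogens, H6 among them, and a single bond to O3. Its oxygen, O3, bears H3. The imine `C/[N:9]=[CH:5]/CCc1ccccc1` has a double bond between C5 and N9. N9 bears a methyl group and no hydrogen. C5 bears one hydrogen and a two-carbon chain that ends in a phenyl ring. That six-membered ring and the chain hold none of the bonds that change.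

Which hydrogen ends on which atom? The hydrogen from carbon ends on carbon: H6 leaves C6 and is bonded to C5. The hydrogen from oxygen ends on nitrogen: H3 leaves O3 and is bonded to N9.

What becomes of the two bonds between the heavier atoms? C6-O3 rises to a double bond, and C5-N9 drops to a single bond.

What is new in the products? One is formaldehyde, `[CH2:6]=[O:3]`, in which O3 bears no hydrogen and C6 bears two. The other is the secondary amine `C[NH:9][CH2:5]CCc1ccccc1`, in which C5 now bears two hydrogens and N9 bears the former H3.

Counted from the separated molecules; in this class two molecules meet at the saddle point; all at B3LYP-D3(BJ)/def2-SVP in the gas phase, the geometries and harmonic frequencies too. The energy that vibrations keep at absolute zero, the zero-point energy, differs between starting point and saddle point: that difference is added. In electronic energy 18.4 kcal/mol, with zero-point energy 17.2 kcal/mol: this reaction's correction comes to -1.2 kcal/mol. Four in five of 76 counted reactions of the class show a correction from -2.0 kcal/mol to -0.7 kcal/mol, median -1.3 kcal/mol. What to try on a further reaction of the class: take off 1.3 kcal/mol, allow a margin of 0.7 kcal/mol; at least four cases in five stayed inside that. 18.4 kcal/mol less 1.3 kcal/mol leaves 17.1 kcal/mol; computed: 17.2 kcal/mol; the gap, 0.1 kcal/mol, lies inside the margin.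

How often such an estimate holds was counted on some computed cases of the class; for further cases it may hold less often.

This step's electronic barrier is better taken from ωB97M-V/def2-TZVP, which on the same geometries gives 28.8 kcal/mol.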